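`COc1ccc([CH:6]=[N+:4]=[N-:3])cc1.Br[C:2]#[CH:8]`

Two bonds have to be made in this cycloaddition, C6-C8 and N3-C2, and none has to be broken outright. The partners are the diazo compound `COc1ccc([CH:6]=[N+:4]=[N-:3])cc1` and bromoethyne `Br[C:2]#[CH:8]`; the ring compound they give is `COc1ccc([C@@H:6]2[N:4]=[N:3][C:2](Br)=[CH:8]2)cc1`. In the diazo compound C6 carries the methoxy-substituted aryl ring and one hydrogen, N4 is the middle atom of the three-atom unit and bears the formal positive charge, and N3 is the terminal atom with the formal negative charge. In the alkyne C2 bears the bromine and C8 the hydrogen.

Reading the drawn structures, the carbon end of the diazo unit joins the unsubstituted alkyne carbon, and the terminal nitrogen joins the brominated one. C6-N4 drops to a single bond. The triple bond of the alkyne, C8-C2, becomes the double bond of the product. The formal charges on N4 and N3 are gone in the product, and C6 ends as a saturated carbon with four different neighbours. The product ring has five members. In the transition state the reacting atoms C6, N4, N3, C2 and C8 likewise form a ring of five atoms.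

The drawing leaves several things open. How many stages does the path have? Where on that path does the transition state lie? How long are the two new bonds where the bond changes begin, and where they end? How high is the barrier?

Two conventions are needed for what follows. For the electronic descriptors, the charges are IAO charges and the bond orders are of Wiberg's kind, in the IAO basis. For the energies, the level is B3LYP-D3(BJ)/def2-SVP in the gas phase and the energies are given in electronic energy, unless something else is named; a barrier is counted from the complex of the two partners.

On the number of stages, the calculation finds that the path runs in one stage. The place to begin is the reactant end of the stretch, where the two contacts between the partners are the thing to look at: at 2% of the stretch of the path in which the bonds change the electronic energy at B3LYP-D3(BJ)/def2-SVP in the gas phase is 9.3 kcal/mol above the complex of the two partners, with C6-C8 at 2.59 Å (bond order 0.06), N3-C2 at 2.65 Å (0.05).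

The next thing to look at is the top of the profile, with the same two distances and bond orders in view. The computed saddle point is located as follows: at 30% of that stretch the energy is 15.9 kcal/mol, with C6-C8 at 2.28 Å (bond order 0.27), N3-C2 at 2.34 Å (0.23). As to its character, judged by how far the bond changes have come, the transition state is early.

The height of this point is the quantity of main interest in any discussion of the case. The path's own level yields a 15.9 kcal/mol barrier in electronic energy above the complex of the two partners at B3LYP-D3(BJ)/def2-SVP in the gas phase. A single-point evaluation on the same geometries returns a 17.9 kcal/mol barrier in electronic energy above the complex of the two partners at ωB97M-V/def2-TZVP//B3LYP-D3(BJ)/def2-SVP in the gas phase.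

How do the two new bonds stand relative to each other along the path? All that the computation offers here is the position at which each bond order reaches its midpoint. For the carbon-carbon contact, C6-C8 is half changed at 46% of the stretch of the path in which the bonds change. For the nitrogen-carbon contact, N3-C2 is half changed at 54% of that stretch.

What remains is the product end, where the ring is closed and both contacts can be read as ordinary bonds of the heterocycle: at 99% of the stretch of the path in which the bonds change the electronic energy at B3LYP-D3(BJ)/def2-SVP in the gas phase is 40.7 kcal/mol below the complex of the two partners, with C6-C8 at 1.55 Å (bond order 0.98), N3-C2 at 1.55 Å (0.99).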